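`COC(=O)C[C:1](=[CH2:9])[CH2:5][S@@:8](C)=[O:4]>>COC(=O)C[C:1]([CH2:9][O:4][S:8]C)=[CH2:5]`

`CCC(=O)[C:1](=[CH2:9])[CH2:5][S@@:8](C)=[O:4]>>CCC(=O)[C:1]([CH2:9][O:4][S:8]C)=[CH2:5]`

Each of the two reactions drawn here, read from left to right, is a [2,3]-sigmatropic rearrangement of an allylic sulfoxide or selenoxide (the Mislow-Evans type).

The single change between the two structures is the group on C1. The (methoxycarbonyl)methyl member carries a methylene there that leads on to a methyl ester; the propanoyl member carries a ketone carbonyl directly on C1, and that carbonyl also bears an ethyl group. Everything else is shared. Each starting material is an allylic methyl sulfoxide: C5 is a methylene joined to S8, S8 bears a methyl group and O4, and C1 is double-bonded to the terminal methylene C9.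

In both members the same bonds change. C9-O4 forms and C5-S8 breaks. C1-C5 rises to a double bond, C9-C1 drops to a single bond, and S8-O4 drops to a single bond. At the transition state the reacting atoms form a ring of five atoms. The varied group stands on C1, the central carbon of the allyl unit, an atom that takes on no new partner and parts from none. It is next to C9, which gains the bond to oxygen, and next to C5, which loses the bond to sulfur. Each product is an allylic sulfenate ester: C9 carries O4, O4 carries S8, S8 keeps its methyl group, and C5 is the new terminal methylene.

The numbers compared are electronic energies at B3LYP-D3(BJ)/def2-SVP; the zero of both barriers is the reactant at its lowest located minimum; two barriers that lie 1.0 kcal/mol or less apart count as too close to call; no structure is optimised anew in the solvent model: the geometries are the gas-phase ones.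

The (methoxycarbonyl)methyl member comes to a barrier of 15.8 kcal/mol in the gas phase, the propanoyl member to one of 15.2 kcal/mol: the two lie 0.6 kcal/mol apart, too close to call.

The barriers in a conductor-like polarizable continuum model of acetonitrile are 18.7 kcal/mol for the (methoxycarbonyl)methyl member and 16.0 kcal/mol for the propanoyl member; the propanoyl member's is the lower by 2.7 kcal/mol.

Going from the gas phase to the conductor-like model of acetonitrile, the barrier of the (methoxycarbonyl)methyl member moves by +2.9 kcal/mol, that of the propanoyl member by +0.8 kcal/mol; the gap between the two, counted as the propanoyl member's barrier less the (methoxycarbonyl)methyl member's, changes from -0.6 kcal/mol to -2.7 kcal/mol, by 2.1 kcal/mol.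

Among 156 counted pairs that 125 reactions of the class form, a single barrier moves by a median of 2.8 kcal/mol, the gap of a pair by a median of 0.5 kcal/mol, signs left aside; eight of ten gaps stay within 1.2 kcal/mol; the order that is called in the gas phase, in 86 pairs, stands in the conductor-like model of acetonitrile in 73, is turned round in none and is too close to call in 13; this pair is one of those counted.

For a further pair of this class, what the gap is in the gas phase serves as the estimate in the conductor-like model of acetonitrile, and eight of ten stay within 1.2 kcal/mol of that; the barriers themselves move at least twice as far: 2.8 kcal/mol in the median against 0.5 kcal/mol; the 1.2 kcal/mol comes from the spread of the gaps' moves and says nothing of the error of the continuum model.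

The gap of this pair moves by 2.1 kcal/mol, which lies beyond the 1.2 kcal/mol that covers eight cases of ten; too close to call in the gas phase, the pair's order is called in the conductor-like model of acetonitrile: the propanoyl member has the lower barrier.

How often such an estimate holds was counted on some computed cases of the class; for further cases it may hold less often.

The gas-phase barriers are better taken from ωB97M-V/def2-TZVP, which on the same geometries gives 29.9 kcal/mol for the (methoxycarbonyl)methyl member and 26.3 kcal/mol for the propanoyl member. By those values the propanoyl member has the lower barrier.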